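Student: How high is the barrier for turning `O=CCOC=O` into `CC(=O)OC=O`, and what does the saddle point look like?

The forecaster thought at once of a double migration over the two neighbouring carbons, with the formyloxy group going one way and the aldehyde hydrogen the other. The forecaster reasoned that a shift of hydrogen between adjacent carbons in a closed-shell molecule is costly. It reasoned further that cleaving the bond from carbon to the ester oxygen would separate charge. On both counts it expected a high barrier. For the geometry, the forecaster pictured the hydrogen bridging the two carbons, so that its old bond to the aldehyde carbon should be stretched beyond a normal length. The forecaster assumed that both oxygens of the migrating group would stand away from the carbons, as in an ion pair, and that the new carbon-oxygen contact should therefore be long. The forecaster judged that the transition state would be central.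

Now read the labelled reaction yourself: `O=[CH:3][CH2:4][O:2][CH:1]=[O:9]>>O=[C:3]([O:9][CH:1]=[O:2])[CH3:4]`. In the reactant H3 sits on the aldehyde carbon C3, and the methylene carbon C4 carries O2 of the formate group, whose carbonyl oxygen is O9. In the product the former H3 sits on C4, which is now a methyl carbon, and C3 is bonded to O9. Between the two pictures C4-H3 forms, C3-O9 forms, C3-H3 breaks and C4-O2 breaks. Inside the formate unit, C1-O9 drops to a single bond and O2-C1 rises to a double bond. The reacting atoms form a ring of six atoms at the transition state.

Bond orders (Wiberg, IAO basis) and IAO charges are ours, at B3LYP-D3(BJ)/def2-SVP on the geometries of the data set of Grambow, Pattanaik and Green, as is any energy named at that level. The saddle point and the energies at B97-D3/def2-mSVP are that set's own: enthalpies in the gas phase, each side as the set optimised it. The set checked that the motion of the imaginary mode fits the bonds that change, and it reports no path followed down from the saddle point.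

Take the hydrogen's old bond to begin with. The optimised structures have a C3-H3 distance of 1.12 Å in the reactant and a C3-H3 distance of 1.23 Å at the transition state. On this length, the forecast of 1.30 Å for C3-H3 was 0.07 Å too long, which counts as a hit. Its new partner C4 shows a C4-H3 distance of 1.70 Å, set against a C4-H3 distance of 1.10 Å in the product.

Next, the incoming oxygen. The calculation finds a C3-O9 distance of 1.69 Å at the transition state, beside a C3-O9 distance of 1.43 Å in the product. The blind forecast of 2.20 Å for C3-O9 at the transition state was 0.51 Å too long. The departing oxygen shows a C4-O2 distance of 1.43 Å in the reactant and a C4-O2 distance of 2.26 Å at the transition state.

The bond orders tell how far each bond has changed. For the two oxygen bonds: C4-O2 stands at 77% of its change in bond order, and C3-O9 stands at 60% of its change in bond order. For the two bonds to hydrogen: C3-H3 stands at 35% of its change in bond order, and C4-H3 stands at 29% of its change in bond order. C4-O2 is further along than C4-H3 at the transition state, and at the transition state, C3-H3 is less advanced than C3-O9. The formate unit itself has a C1-O9 bond order of 1.29 at the transition state and an O2-C1 bond order of 1.65. On average the four forming and breaking bonds stand at 50% of their change in bond order. As to where the saddle point stands between the two sides, the blind forecast that the transition state would be central holds: this is a central transition state.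

Finally your question about the energies. The step comes with a reaction energy of -17.5 kcal/mol. The way back has a reverse barrier above the product that comes to 74.2 kcal/mol. In the forward direction the computed result is a barrier above the reactant that comes to 56.7 kcal/mol. Here the blind forecast of 62.0 kcal/mol for the barrier was 5.3 kcal/mol too high.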